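`C[Si](C)(C)/[CH:2]=[CH:7]\[CH2:4][O:1][C:8]#[N:3]`

What sits on or next to the reacting atoms? A trimethylsilyl group stands on C2, one end of the double bond C7-C2. The other end, C7, is joined to the methylene carbon C4. C4 carries O1, and O1 carries a cyano group, with C8 triple-bonded to N3. The reaction as drawn is `C[Si](C)(C)/[CH:2]=[CH:7]\[CH2:4][O:1][C:8]#[N:3]>>C[Si](C)(C)[C@@H:2]([CH:7]=[CH2:4])[N:3]=[C:8]=[O:1]`. As drawn, from left to right, this step is a [3,3]-sigmatropic rearrangement of an allylic cyanate or thiocyanate to an isocyanate or isothiocyanate. N3-C2 forms, O1-C4 breaks, C4-C7 and O1-C8 rise to double bonds, N3-C8 drops to a double bond and C7-C2 drops to a single bond. At the transition state the reacting atoms form a ring of six atoms.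

What could be said from these structures alone? The forecaster reasoned that the isocyanate should be much more stable than the cyanate. It thought that trading an internal silyl-bearing alkene for a plain terminal vinyl group would give some of that energy back. The forecaster reasoned that the cis silyl group on C2 would be pushed toward a pseudoaxial position and would raise the barrier. It also thought that silicon would make C2 somewhat electron-rich, which should suit the incoming nitrogen poorly. The forecaster concluded that the barrier should exceed that of an allylic cyanate lacking the silyl group, and that the reaction energy should be clearly negative.

How high is the climb, then? A number needs its terms stated first: unless something else is named, barriers are counted from the reactant at its lowest located minimum and given in electronic energy, in the gas phase, at ωB97M-V/def2-TZVP//B3LYP-D3(BJ)/def2-SVP. The calculation arrives at a barrier that comes to 18.3 kcal/mol in electronic energy above the reactant at its lowest located minimum at ωB97M-V/def2-TZVP//B3LYP-D3(BJ)/def2-SVP in the gas phase. The blind forecast of 24.0 kcal/mol for the barrier in electronic energy above the reactant at its lowest located minimum at ωB97M-V/def2-TZVP//B3LYP-D3(BJ)/def2-SVP in the gas phase was 5.7 kcal/mol too high.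

From where is this counted, and does another starting point exist? The minimum at the reactant end of the path is one, and from it the step has a barrier that comes to 18.3 kcal/mol in electronic energy above the minimum at the reactant end of the path at ωB97M-V/def2-TZVP//B3LYP-D3(BJ)/def2-SVP in the gas phase.

What happens to the barrier when the method is changed? Keeping the structures of the saddle point and of the minima on both sides as B3LYP-D3(BJ)/def2-SVP gave them, the barrier in electronic energy above the reactant at its lowest located minimum in the gas phase is 14.3 kcal/mol at B3LYP-D3(BJ)/def2-SVP, 13.4 kcal/mol at B3LYP-D3(BJ)/6-31G(d), 22.4 kcal/mol at M06-2X/6-31G(d), 17.6 kcal/mol at PBE0-D3(BJ)/def2-SVP and 18.3 kcal/mol at ωB97M-V/def2-TZVP. Each of these can be set against the level that supplied the structures. Start with a change of basis set alone: with B3LYP-D3(BJ)/def2-SVP as the reference, B3LYP-D3(BJ)/6-31G(d)//B3LYP-D3(BJ)/def2-SVP moves the barrier, counted from the reactant at its lowest located minimum, by no more than 0.9 kcal/mol, in electronic energy in the gas phase: the two values count as about the same. Now take a change of functional on the same basis set: with B3LYP-D3(BJ)/def2-SVP as the reference, PBE0-D3(BJ)/def2-SVP//B3LYP-D3(BJ)/def2-SVP gives a barrier, counted from the reactant at its lowest located minimum, that is 3.3 kcal/mol higher, in electronic energy in the gas phase. The third comparison changes both: with B3LYP-D3(BJ)/def2-SVP as the reference, M06-2X/6-31G(d)//B3LYP-D3(BJ)/def2-SVP gives a barrier, counted from the reactant at its lowest located minimum, that is 8.1 kcal/mol higher, in electronic energy in the gas phase.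

Where does the step lead? The path ends with a reaction energy that comes to -26.8 kcal/mol in electronic energy between the minima at the two ends of the path at ωB97M-V/def2-TZVP//B3LYP-D3(BJ)/def2-SVP in the gas phase. The step shows a reaction energy that comes to -26.8 kcal/mol in electronic energy between the reactant and the product, each at its lowest located minimum at ωB97M-V/def2-TZVP//B3LYP-D3(BJ)/def2-SVP in the gas phase. The path also shows a reaction energy that comes to -30.4 kcal/mol in electronic energy between the minima at the two ends of the path at B3LYP-D3(BJ)/def2-SVP in the gas phase. The blind forecast of -21.0 kcal/mol for the reaction energy in electronic energy between the reactant and the product, each at its lowest located minimum at ωB97M-V/def2-TZVP//B3LYP-D3(BJ)/def2-SVP in the gas phase was 5.8 kcal/mol too high.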